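`C[Si](C)(C)[C:2]1=[CH:1][C@H:9]2[CH:7]=[CH:6][C@@H:11]1[CH2:4][CH2:5]2>>C[Si](C)(C)[c:2]1[cH:1][cH:9][cH:7][cH:6][cH:11]1.[CH2:4]=[CH2:5]`

`N#Cc1ccc([C:2]2=[CH:1][C@@H:9]3[CH:7]=[CH:6][C@H:11]2[CH2:4][CH2:5]3)cc1>>N#Cc1ccc(-[c:2]2[cH:1][cH:9][cH:7][cH:6][cH:11]2)cc1.[CH2:4]=[CH2:5]`

Taken from left to right as drawn, the one reaction is a retro-Diels-Alder loss of an alkene from a bicyclooctadiene to an arene and so is the other.

One change between the two structures: the group on C2 is trimethylsilyl in the trimethylsilyl member and 4-cyanophenyl in the 4-cyanophenyl member. The rest I note once for both members. Left-hand side: a single molecule, the bicyclooctadiene, with bridgeheads C9 and C11. Three bridges join them: C1 and C2, C7 and C6, C5 and C4. C1-C2 and C6-C7 are drawn as double bonds and C4-C5 as a single bond. Right-hand side: two molecules, the arene with the ring C2, C1, C9, C7, C6, C11, and ethene, made of C4 and C5. Two bonds break, C9-C5 and C11-C4, and neither has a counterpart on the right. C4-C5 rises to a double bond. C9-C1, C9-C7, C2-C11 and C11-C6 gain double-bond character as ring bonds of the arene. C1-C2 and C6-C7 are ring bonds of the arene on the right-hand side. Now the group's place. On the left it sits on C2, a vinylic ring atom bonded to the bridgehead C11, so it stands next to an end of the breaking bond C11-C4. C1 lies between C2 and C9, the end of C9-C5. On the right it sits on C2 of the arene.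

Gas phase and electronic energy are common to the four reaction energies; the four numbers rest on the structures optimised at B3LYP-D3(BJ)/def2-SVP; which member has the lower, that is the more negative, reaction energy is said only for differences above 1.0 kcal/mol; one definition serves both members: right-hand side less left-hand side, taken between the separate, relaxed molecules of the two sides.

At B3LYP-D3(BJ)/def2-SVP, -0.6 kcal/mol is computed as the reaction energy of the trimethylsilyl member, -1.5 kcal/mol as that of the 4-cyanophenyl member, 0.9 kcal/mol from each other: no lower member is named.

Taken at ωB97M-V/def2-TZVP, the reaction energy is 3.2 kcal/mol in the trimethylsilyl member's case and 1.8 kcal/mol in the 4-cyanophenyl member's, so that the 4-cyanophenyl member lies 1.4 kcal/mol lower.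

Subtracting the trimethylsilyl member's reaction energy from the 4-cyanophenyl member's gives the energy of a formal exchange: the 4-cyanophenyl member's reaction forwards, the trimethylsilyl member's backwards.

From B3LYP-D3(BJ)/def2-SVP to ωB97M-V/def2-TZVP, +3.8 kcal/mol is the shift of the trimethylsilyl member's reaction energy and +3.3 kcal/mol that of the 4-cyanophenyl member's; that takes the difference from -0.9 kcal/mol to -1.4 kcal/mol: a change of 0.5 kcal/mol.

For 86 pairs from 83 reactions of the class, by size, reaction energies shift by 4.4 kcal/mol in the median and differences change by 0.3 kcal/mol; eight in ten differences change by no more than 0.8 kcal/mol; ranking is possible at B3LYP-D3(BJ)/def2-SVP for 40 pairs: at ωB97M-V/def2-TZVP the ranking comes out the same in 30, opposite in none, too close to call in 10; this pair was itself counted.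

Given a further pair from this class, take the difference at ωB97M-V/def2-TZVP to be its value at B3LYP-D3(BJ)/def2-SVP: within 0.8 kcal/mol of that value eight times out of ten; the ranking is kept in 30 of 40 ranked pairs; one reaction energy alone shifts by 4.4 kcal/mol in the median, at least double the 0.3 kcal/mol of a difference; what is measured is the change of level, not the error of either level.

Held against that rule, this pair's difference changes by 0.5 kcal/mol, within the rule's 0.8 kcal/mol; and a ranking is possible at ωB97M-V/def2-TZVP (the 4-cyanophenyl member lower) but not at B3LYP-D3(BJ)/def2-SVP.

How often such an estimate holds was counted on some computed cases of the class; for further cases it may hold less often.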